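Notes to self on this step. In `COC(=O)N[c:1]1nc[cH:4][n:5][n:7]1`, C1 carries an exocyclic nitrogen, and that nitrogen bears a hydrogen and a methoxycarbonyl group; the ring neighbours of C1 are N7 and an unlabelled ring nitrogen. C4 carries a hydrogen, and its ring neighbours are N5 and an unlabelled ring carbon. In `c1cncc([C:2]#[CH:8])c1`, C2 carries a pyridine ring, with one ring carbon between the point of attachment and the pyridine nitrogen, while C8 is the terminal alkyne carbon and carries a hydrogen. The step as drawn is `COC(=O)N[c:1]1nc[cH:4][n:5][n:7]1.c1cncc([C:2]#[CH:8])c1>>COC(=O)N[c:1]1nc[cH:4][cH:8][c:2]1-c1cccnc1.[N:5]#[N:7]`.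

The step drawn here, read from left to right, is a Diels-Alder reaction of a triazine or pyridazine with an alkyne in which dinitrogen leaves in the same kinetic step. From the saddle point the path followed at this level leads down to the aromatic ring and dinitrogen and passes the bicyclic adduct's geometry without stopping at a minimum.

The triazine is a six-membered ring of three nitrogens and three carbons. N5 and N7 are bonded to each other within that ring. C2 is the substituted end of the alkyne and C8 is the hydrogen-bearing end. C1-C2 forms, joining the carbamate-bearing ring carbon to the pyridine-bearing alkyne carbon. C4-C8 forms, joining the two hydrogen-bearing carbons. C1-N7 breaks and N5-C4 breaks in the same step, and N5 and N7 leave as dinitrogen, with a triple bond between them. New in `COC(=O)N[c:1]1nc[cH:4][cH:8][c:2]1-c1cccnc1` is a pyridine ring built from C1, C2, C8, C4 and the two unlabelled ring atoms: C1 bears the carbamate nitrogen, C2 bears the pyridine substituent, and C4 and C8 bear a hydrogen each. C2-C8, the triple bond of the alkyne, is now a bond of that ring.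

Geometries from B3LYP-D3(BJ)/def2-SVP; on them electronic energies in the gas phase, barriers from the separated molecules. 14.0 kcal/mol at B3LYP-D3(BJ)/def2-SVP, 19.2 kcal/mol at B3LYP-D3(BJ)/def2-TZVP: this step's barrier moves by +5.2 kcal/mol between the two. Computed alike, 296 steps of its class show a median move of +3.5 kcal/mol; eight of ten of those steps lie between +2.7 kcal/mol and +5.0 kcal/mol: this step lies over the upper end of that span. The rule to carry over to a next step of this class computed alike: barrier at B3LYP-D3(BJ)/def2-SVP plus the class's median gives the barrier at B3LYP-D3(BJ)/def2-TZVP, within 1.5 kcal/mol for eight of ten or more of the steps counted. Taken as it is, this step's barrier at B3LYP-D3(BJ)/def2-SVP misses the one at B3LYP-D3(BJ)/def2-TZVP by 5.2 kcal/mol; the sum with the median, 17.5 kcal/mol, is 1.7 kcal/mol off, outside the allowance. This step belongs to the 296 steps counted.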